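The azide `C=C[N:8]=[N+:4]=[N-:9]` is an unbranched chain of three nitrogen atoms: N8 carries a vinyl group, N4 in the middle of the chain bears the formal positive charge, and N9 at the open end bears the formal negative charge. The alkene `C[C:3](C)=[CH:2]C1CC1` has a carbon-carbon double bond between C3 and C2. C3 carries two methyl groups and no hydrogen, while C2 carries one hydrogen and a cyclopropyl group, so the two ends of the double bond are substituted unequally. The step as drawn is `C=C[N:8]=[N+:4]=[N-:9].C[C:3](C)=[CH:2]C1CC1>>C=C[N:8]1[N:4]=[N:9][C@H:2](C2CC2)[C:3]1(C)C`. The step drawn here, read from left to right, is a 1,3-dipolar cycloaddition of an azide to an alkene.

Two bonds form in the drawing, N8-C3 and N9-C2. Each end of the azide chain therefore meets one end of the double bond: N8, with its vinyl group, goes to the carbon with the two methyl groups, and N9 goes to the carbon with the cyclopropyl group. The drawn product `C=C[N:8]1[N:4]=[N:9][C@H:2](C2CC2)[C:3]1(C)C` holds a ring of five atoms, made up of three nitrogen and two carbon atoms. C3-C2 drops to a single bond, and N8-N4 drops to a single bond as well. The vinyl group and the cyclopropyl ring appear unchanged in the drawing, and the formal charges of the chain are gone from the drawn product.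

The drawing leaves open the energy of the path and the position of the transition state on it. For what comes next, unless the sentence names something else, read every energy as electronic energy at B3LYP-D3(BJ)/def2-SVP in the gas phase and every barrier as measured from the complex of the two partners. Throughout, the bond orders are of Wiberg's kind, in the IAO basis. Along the path the bonds change in one stage.

Where does the transition state lie? The transition state is reached at 41% of the stretch of the path in which the bonds change. The atoms to watch are the pairs N8, C3 and N9, C2. 41% into the stretch of the path in which the bonds change, the electronic energy at B3LYP-D3(BJ)/def2-SVP in the gas phase stands at 20.5 kcal/mol above the complex of the two partners; N8-C3 is 2.22 Å long (bond order 0.27), N9-C2 is 2.13 Å long (0.36).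

How high is the barrier? The calculation gives a 20.5 kcal/mol barrier in electronic energy above the complex of the two partners at B3LYP-D3(BJ)/def2-SVP in the gas phase. Computed beside it is a 26.1 kcal/mol barrier in electronic energy above the complex of the two partners at ωB97M-V/def2-TZVP//B3LYP-D3(BJ)/def2-SVP in the gas phase.

How far have the bond changes come at the transition state? Judged by how far the bond changes have come at the transition state, 33% on average (under 40% early, over 60% late), the transition state is early; the per cent of the stretch says where it lies on the way, which is another measure.

The next point to look at concerns the same atoms, N8, C3, N9 and C2. 76% into the stretch of the path in which the bonds change, the electronic energy at B3LYP-D3(BJ)/def2-SVP in the gas phase stands at 6.4 kcal/mol above the complex of the two partners; N8-C3 is 1.88 Å long (bond order 0.66), N9-C2 is 1.71 Å long (0.81). From the point at 76% of that stretch the energy has 27.5 kcal/mol yet to fall to the minimum at the product end of the path. The step as a whole has a reaction energy of -21.1 kcal/mol in electronic energy between the minima at the two ends of the path at B3LYP-D3(BJ)/def2-SVP in the gas phase.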